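Which bonds change in the step `C[C@H:6]([N:9]=[C:4]=O)[CH2:8]N>>C[C@@H:6]1[C:4](=O)[N:9]1[CH2:8]N`, and where does its barrier stand among steps of its class? Sorted by what happens to the bonds, this step stands with steps that start from one molecule, from a public data set, recomputed alike, in which likewise a carbon-carbon bond forms, a carbon-nitrogen bond forms, a carbon-carbon bond breaks and a carbon-nitrogen double bond becomes a single bond. For the class it counts which bonds change and which of them share an atom, nothing else in the molecule; no member has more than 10 non-hydrogen atoms.

The bonds to be made are C6-C4 and C8-N9, the bond to be broken is C6-C8, and N9-C4 drops to a single bond. The reactant is a single open-chain molecule, an isocyanate. C6 bears a methyl group, a hydrogen, N9 of the isocyanate group and the methylene carbon C8. C8 carries a primary amino group and two hydrogens. N9 has a double bond to C4, and C4 has a second double bond to its oxygen. N9 bears no hydrogen, and neither does C4. Each bond to be made joins two atoms that share a neighbour: C6 and C4 share N9, and C8 and N9 share C6. New in the product is a three-membered ring of C6, C4 and N9, a lactam whose carbonyl carbon is C4. C6 now bears C4 in place of C8, and N9, as the ring nitrogen, carries the aminomethyl group through C8.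

Counted from the minimum at the reactant end of the path: electronic energies, gas phase, geometries from B3LYP-D3(BJ)/def2-SVP throughout. This step's barrier is 99.0 kcal/mol at B3LYP/def2-SVP and 98.9 kcal/mol at B3LYP-D3(BJ)/def2-SVP: it moves by -0.1 kcal/mol. Its class, 101 steps computed alike, has a median of -0.6 kcal/mol for that change, with eight of ten from -1.7 kcal/mol to 0.0 kcal/mol: this step lies inside that span. A median move of -0.6 kcal/mol is less than the scatter around it: the allowance counts for more than the median; take the barrier at B3LYP/def2-SVP of a next step computed alike and add the median of its class; the barrier at B3LYP-D3(BJ)/def2-SVP should lie within 1.1 kcal/mol of that: in the class itself that held for eight of ten or more of the steps. If nothing is added, this step's barrier at B3LYP/def2-SVP is 0.1 kcal/mol off the one at B3LYP-D3(BJ)/def2-SVP; once the median is added the distance is 0.5 kcal/mol (the sum: 98.4 kcal/mol): within the allowance; for this one step adding the median widens the miss. The 101 steps counted include this step.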